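Our board holds the step as drawn: `CS[C:7](=[S:6])[O:9][c:1]1cccc(-c2ccncc2)c1>>CS[C:7]([S:6][c:1]1cccc(-c2ccncc2)c1)=[O:9]`. Let us read the left side, atom by atom. C7 carries three partners: a methylsulfanyl group, S6 through a double bond, and O9 through a single bond. O9 in turn links C7 to C1, a carbon of a six-membered aromatic ring, and that ring carries a pyridine ring in the position meta to C1.

Now the right side. The methylsulfanyl group still sits on C7, and O9 and S6 still sit on C7 as well, but they have traded roles. O9-C7 rises to a double bond and C7-S6 drops to a single bond. The aryl ring now hangs on sulfur: C1-S6 forms and C1-O9 breaks in the same step.

As drawn, from left to right, this step is a 1,3 shift of an aryl group from oxygen to sulfur in O-aryl thiono compounds.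

So we have one saddle point between these two minima, and the question on the board is simple to ask. How high is it? And once we have a number, what exactly have we quoted: which kind of energy, counted from which zero, with which method? One saddle point can carry several numbers, and each of them is correct for its own choices, so we state our choices out loud.

Energies are given in electronic energy at ωB97M-V/def2-TZVP//B3LYP-D3(BJ)/def2-SVP in the gas phase and a barrier is counted from the reactant at its lowest located minimum, unless something else is named. With that agreed, the shift of the aryl group from O9 to S6 has a barrier that comes to 41.4 kcal/mol above the reactant at its lowest located minimum, in electronic energy at ωB97M-V/def2-TZVP//B3LYP-D3(BJ)/def2-SVP in the gas phase.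

What happens to that figure when we leave every structure untouched and change only the method? Keeping the structures of the saddle point and of the minima on both sides as B3LYP-D3(BJ)/def2-SVP gave them, the barrier in electronic energy above the reactant at its lowest located minimum in the gas phase is 40.3 kcal/mol at B3LYP-D3(BJ)/def2-SVP, 43.4 kcal/mol at M06-2X/6-311+G(d,p), 41.2 kcal/mol at PBE0-D3(BJ)/def2-SVP, 41.9 kcal/mol at ωB97X-D/def2-TZVP and 41.4 kcal/mol at ωB97M-V/def2-TZVP.

Let us write each one against the method that produced the geometries. With B3LYP-D3(BJ)/def2-SVP as the reference, M06-2X/6-311+G(d,p)//B3LYP-D3(BJ)/def2-SVP gives a barrier, counted from the reactant at its lowest located minimum, that is 3.1 kcal/mol higher, in electronic energy in the gas phase. Next on the board, with B3LYP-D3(BJ)/def2-SVP as the reference, ωB97X-D/def2-TZVP//B3LYP-D3(BJ)/def2-SVP gives a barrier, counted from the reactant at its lowest located minimum, that is 1.6 kcal/mol higher, in electronic energy in the gas phase. For the remaining hybrid functional on the small basis, with B3LYP-D3(BJ)/def2-SVP as the reference, PBE0-D3(BJ)/def2-SVP//B3LYP-D3(BJ)/def2-SVP moves the barrier, counted from the reactant at its lowest located minimum, by no more than 0.9 kcal/mol, in electronic energy in the gas phase: the two values count as about the same.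

That leaves the far end of the path, where sulfur holds the aryl ring and C7 carries the double bond to oxygen. Where does the step lead?

The step has a reaction energy of -14.6 kcal/mol between the minima at the two ends of the path, in electronic energy at ωB97M-V/def2-TZVP//B3LYP-D3(BJ)/def2-SVP in the gas phase.

The step also has a reaction energy of -12.9 kcal/mol between the minima at the two ends of the path, in electronic energy at B3LYP-D3(BJ)/def2-SVP in the gas phase.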